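`[Pd:4]([C@H:3](C(OC)=O)[CH2:6]c1cccc(Br)c1N(CC)C1NCCN=1)([Cl:5])<-[C:1]1N(c2c(C(C)C)cccc2C(C)C)C=CN1c1c(cccc1C(C)C)C(C)C`

The organic partner is an alkyl chain held on Pd4 through C3, which carries a methyl ester, while its neighbour C6 carries an aryl ring with bromine and, between that bromine and the chain, a nitrogen bearing an ethyl group and a five-membered ring of carbon and nitrogen atoms.

`[Pd:4]([C@H:3](C(OC)=O)[CH2:6]c1cccc(Br)c1N(CC)C1NCCN=1)([Cl:5])<-[C:1]1N(c2c(C(C)C)cccc2C(C)C)C=CN1c1c(cccc1C(C)C)C(C)C>>[PdH:4]<-1(<-[CH:3](=[CH:6]1c1c(c(Br)ccc1)N(CC)C1=NCCN1)C(=O)OC)(<-[C:1]1N(C=CN1c1c(C(C)C)cccc1C(C)C)c1c(cccc1C(C)C)C(C)C)[Cl:5]`

What happens here is a beta-hydride elimination at palladium. In the starting complex Pd4 bears a bis(diisopropylphenyl) imidazolylidene carbene and chloride. The origin of both geometries and energies is a neural network potential, OrbMol v2. The drawing leaves it out, but at the start H6 and C6 are already held by Pd4, an agostic contact. By the drawing, Pd4-H6 forms, and C6-H6 breaks; C6 joins Pd4 as part of the bound alkene. At the start C3 stands across Pd4 from C1, at the end the former H6 from Cl5; forms with the ligands rearranged were not examined. This is a single step of the cycle, from a complex treated as already formed.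

The forecaster, given the structures, the kind of step and a remark on the starting form, and no number, reasoned that the agostic hold of Pd4 on C6-H6 had already paid much of the price of opening a site on the metal, leaving H6 only a short slide onto Pd4 and a small barrier. It judged that the barrier gained a little from the ester on C3, which made the link to the metal enolate-like and reluctant to join an alkene, and from the strongly donating carbene through C1, which stood opposite C3 and was set to end opposite the alkene and weaken its hold. Against these it set the electron-poor alkene, which carried ester and aryl, a good acceptor of electrons from a rich metal and helped by conjugation with the ring. Chloride, opposite the incoming hydrogen, seemed to it a comfortable partner that pulled only weakly. The diisopropylphenyl walls and the ortho-substituted aryl on C6 were taken to cost a little as the alkene rotated into the coordination plane, without dominating. It therefore placed the product slightly uphill and the saddle point only a little above it, a late one with H6 almost bonded to Pd4 and C6-H6 largely stretched.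

The calculation then gave the following. C6-H6 passes from 1.24 Å at the outset to 1.65 Å at the top. The guess for C6-H6 at the transition state, 1.48 Å, proved 0.17 Å too short. At the top Pd4-H6 is 1.56 Å, at the finish 1.53 Å. The guess for Pd4-H6 in the transition state, 1.60 Å, ended up 0.04 Å too long. Pd4-C6 goes from 2.25 Å at the outset to 2.22 Å at the top. Pd4-C3 is 2.05 Å at the outset, 2.13 Å at the top and 2.23 Å at the finish. C3-C6 moves from 1.48 Å at the outset to 1.41 Å at the top and to 1.37 Å at the finish. Pd4-C1 is 2.05 Å at the outset, 2.03 Å at the top and 1.99 Å at the finish. Pd4-Cl5 goes from 2.31 Å through 2.36 Å at the top to 2.42 Å. At the end the two groups on the bound alkene stand on opposite sides of the double bond.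

OrbMol v2 aims to copy ωB97M-V/def2-TZVPD, and a small network trained at this level on similar steps corrected its electronic energies. The electronic energies hold no zero-point energy, and a hydrogen moves in this step. The measure is gas-phase electronic energy, from the first minimum. The step requires a climb of 2.4 kcal/mol to the saddle point. The barrier is that of a single initial conformer. On the barrier the forecaster said 6.0 kcal/mol, which is 3.6 kcal/mol too high. The step ends 3.0 kcal/mol below its start. For the end minus the start the forecast stood at 3.0 kcal/mol, 6.0 kcal/mol too high. One barrier of the step, forward or back, lies near the method's error.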